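The groups at the reacting atoms can be read off the drawing, `C/[N+:8]([CH2-:7])=[CH:6]/C.FC(F)(F)[CH:2]=[CH2:5]>>C[N:8]1[CH2:7][CH2:5][C@H:2](C(F)(F)F)[C@@H:6]1C`: N8 carries a methyl group, C6 carries a methyl group and one hydrogen, C2 carries a trifluoromethyl group and one hydrogen, and C7 and C5 are methylene ends. As drawn, from left to right, this step is a 1,3-dipolar cycloaddition of an azomethine ylide to an alkene. The left side holds two molecules. In the ylide, `C/[N+:8]([CH2-:7])=[CH:6]/C`, the chain of C7, N8 and C6 has a formal negative charge on C7, a formal positive charge on N8 and a double bond between N8 and C6. In the alkene, `FC(F)(F)[CH:2]=[CH2:5]`, a double bond joins C2 and C5. The right side holds one molecule, `C[N:8]1[CH2:7][CH2:5][C@H:2](C(F)(F)F)[C@@H:6]1C`, a saturated ring of five atoms, running N8, C7, C5, C2, C6 and back to N8, with no formal charges. Two bonds are new there: C6-C2 forms, and C7-C5 forms, joining the two methylene ends. C6-N8 drops to a single bond, and C2-C5 drops to a single bond. The methyl group on C6 and the trifluoromethyl group on C2 stand on neighbouring ring atoms, and each of these two carbons is a stereocentre, with its configuration fixed in the drawing. The energies are electronic, in the gas phase; one set of geometries, optimised at B3LYP-D3(BJ)/def2-SVP, serves both levels; a reaction energy is the difference between the separate, relaxed molecules of the two sides. For this step the calculation gives a reaction energy of -69.4 kcal/mol at M06-2X/def2-TZVP and of -73.0 kcal/mol at ωB97M-V/def2-TZVP: a shift of -3.6 kcal/mol. For this class (449 counted steps), the median shift is -4.5 kcal/mol and eight of ten fall between -5.3 kcal/mol and -3.6 kcal/mol; this step, one of those counted, lies at the upper end of that span. On a further step of the class, its reaction energy at M06-2X/def2-TZVP less 4.5 kcal/mol stands for the one at ωB97M-V/def2-TZVP, give or take 0.9 kcal/mol (how far the span above reaches from its median); it is the shift's spread that the margin measures: how near either level comes to the true value is another matter. Worked on this step, -69.4 kcal/mol less 4.5 kcal/mol makes -73.9 kcal/mol; the calculation at ωB97M-V/def2-TZVP has -73.0 kcal/mol, a gap of 0.9 kcal/mol, inside the margin.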